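What does "the barrier" of the step `c1ccc(Oc2cc[c:8]([N:2]=[N+:5]=[N-:9])[n:3]c2)cc1>>c1ccc(Oc2cc[c:8]3[n:2][n:5][n:9][n:3]3c2)cc1` amount to, given that its one saddle point can be quoted as several different numbers? To answer, begin with the bonds: N3-N9 has to form, between the ring nitrogen and the negatively charged end of the azide group, and nothing has to break. C8-N2 gains double-bond character, and N5-N9 loses bond order. The drawn product carries a five-membered ring of four nitrogen atoms and one carbon atom, fused to the six-membered ring of the reactant. As drawn, from left to right, this step is an azide-tetrazole ring closure.

How high does the saddle point stand, and how far does that number move with the kind of energy and with the method? The level is ωB97M-V/def2-TZVP//B3LYP-D3(BJ)/def2-SVP in the gas phase and the energies are given in electronic energy, unless something else is named; a barrier is counted from the reactant at its lowest located minimum. For this step the calculation finds a barrier in electronic energy above the reactant at its lowest located minimum at ωB97M-V/def2-TZVP//B3LYP-D3(BJ)/def2-SVP in the gas phase that comes to 20.4 kcal/mol.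

Now take the kinds of energy in turn. Zero-point energy comes in with a barrier in electronic energy with zero-point energy above the reactant at its lowest located minimum at ωB97M-V/def2-TZVP//B3LYP-D3(BJ)/def2-SVP in the gas phase that comes to 19.9 kcal/mol. As a shift, going from electronic energy to electronic energy with zero-point energy at B3LYP-D3(BJ)/def2-SVP in the gas phase moves the barrier, counted from the reactant at its lowest located minimum, by 0.5 kcal/mol, which counts as about the same.

The next term is the heat taken up at constant pressure on passing from the reactant to the saddle point. The step has a barrier in enthalpy above the reactant at its lowest located minimum at ωB97M-V/def2-TZVP//B3LYP-D3(BJ)/def2-SVP in the gas phase that comes to 19.3 kcal/mol. In the same comparison, going from electronic energy to enthalpy at B3LYP-D3(BJ)/def2-SVP in the gas phase lowers the barrier, counted from the reactant at its lowest located minimum, by 1.1 kcal/mol.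

Free energy is next, and the harmonic treatment brings a barrier in free energy (harmonic, 1 atm) above the reactant at its lowest located minimum at ωB97M-V/def2-TZVP//B3LYP-D3(BJ)/def2-SVP in the gas phase that comes to 20.5 kcal/mol. The other standard state gives a barrier in free energy (harmonic, 1 M) above the reactant at its lowest located minimum at ωB97M-V/def2-TZVP//B3LYP-D3(BJ)/def2-SVP in the gas phase that comes to 20.5 kcal/mol. The treatment of the low modes yields a barrier in free energy (low modes after Grimme, 1 atm) above the reactant at its lowest located minimum at ωB97M-V/def2-TZVP//B3LYP-D3(BJ)/def2-SVP in the gas phase that comes to 20.5 kcal/mol. The final kind of energy on this route carries a barrier in free energy (low modes after Grimme, 1 M) above the reactant at its lowest located minimum at ωB97M-V/def2-TZVP//B3LYP-D3(BJ)/def2-SVP in the gas phase that comes to 20.5 kcal/mol. Put as shifts once more, going from electronic energy to free energy (harmonic, 1 atm) at B3LYP-D3(BJ)/def2-SVP in the gas phase moves the barrier, counted from the reactant at its lowest located minimum, by 0.1 kcal/mol, which counts as about the same, and likewise going from electronic energy to free energy (low modes after Grimme, 1 M) at B3LYP-D3(BJ)/def2-SVP in the gas phase moves the barrier, counted from the reactant at its lowest located minimum, by 0.0 kcal/mol, which counts as about the same.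

The geometries now stay as they are while the method changes. Side by side, the barrier in electronic energy above the reactant at its lowest located minimum in the gas phase, always with the saddle point and the minima on both sides as optimised at B3LYP-D3(BJ)/def2-SVP, comes to 21.2 kcal/mol at B3LYP-D3(BJ)/def2-SVP, 24.0 kcal/mol at M06-2X/def2-TZVP, 21.4 kcal/mol at ωB97X-D/6-311+G(d,p), 22.4 kcal/mol at ωB97X-D/def2-SVP and 20.4 kcal/mol at ωB97M-V/def2-TZVP. Each of these can also be set against the method of the geometry. On that count, going from B3LYP-D3(BJ)/def2-SVP to M06-2X/def2-TZVP//B3LYP-D3(BJ)/def2-SVP, in electronic energy in the gas phase, raises the barrier, counted from the reactant at its lowest located minimum, by 2.9 kcal/mol. The second comparison is that going from B3LYP-D3(BJ)/def2-SVP to ωB97X-D/6-311+G(d,p)//B3LYP-D3(BJ)/def2-SVP, in electronic energy in the gas phase, moves the barrier, counted from the reactant at its lowest located minimum, by 0.2 kcal/mol, which counts as about the same. The third comparison is that going from B3LYP-D3(BJ)/def2-SVP to ωB97X-D/def2-SVP//B3LYP-D3(BJ)/def2-SVP, in electronic energy in the gas phase, raises the barrier, counted from the reactant at its lowest located minimum, by 1.3 kcal/mol.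

That leaves the question of where the step leads, once N3-N9 stands in the closed ring. The step has a 1.5 kcal/mol reaction energy in electronic energy between the minima at the two ends of the path at B3LYP-D3(BJ)/def2-SVP in the gas phase. The path ends with a -4.8 kcal/mol reaction energy in electronic energy between the minima at the two ends of the path at ωB97M-V/def2-TZVP//B3LYP-D3(BJ)/def2-SVP in the gas phase.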